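A: The step as drawn is `Nc1nc2c(ccc(c2)O[C@H]2CC[C@:6]3([O:3][C:8](=[O:2])C)[C@@H](O)[C@@H](O[C@H:7]23)n2ccc3c2ncnc3N)cc1Cl>>[O:3]=[C:8](C)[OH:2].c12nc(N)c(cc1ccc(O[C@H]1CC[C:6]3[C@@H](O)[C@H](n4ccc5c4ncnc5N)O[C:7]=31)c2)Cl`. This is a loss of acetic acid from an acetate.

B: What came to the forecaster's mind, with only the structures in hand?

A: The forecaster thought of O2 reaching across to take H7 from C7 with no catalyst present. It reasoned that the C6 to O3 cleavage should run ahead of the proton transfer.

B: Where do those atoms sit in the drawing?

A: C6 bears O3, C7 bears H7 and the ring oxygen, and C6 and C7 form the shared edge of the fused rings.

B: What did that suggest for the barrier?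

A: The forecaster pictured a polarised structure like an ion pair, with a partly cationic C6 and an acetate-like group leaving. It argued that a tertiary C6 should help. It reasoned that the cis-fused rings would keep the acetate and H7 on one face and would need little reorganisation. The ring oxygen on C7 should stabilise the developing double bond.

B: Did anything weigh against those?

A: The forecaster assumed that the oxygen on C7 and the neighbouring hydroxyl-bearing carbon would destabilise positive charge at C6. It expected these effects to cancel and to leave a barrier close to that of a simple tertiary acetate.

B: And the proton?

A: The forecaster expected H7 in mid-flight and short of full transfer. It reasoned that cationic character at C6 would acidify H7 and that the leaving carboxylate would pull on it strongly. It guessed that O2-H7 should stay somewhat longer than C7-H7, since heavy-atom cleavage should lead and proton transfer should follow.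

B: Now the calculation. What are its terms?

A: The scale is gas-phase electronic energy, from the minimum on the reactant side. The origin of both geometries and energies is a neural network potential named OrbMol v2. The potential imitates ωB97M-V with def2-TZVPD. A small network taught on like steps at the potential's target DFT level adjusted the electronic energies and left the geometries unchanged.

B: How high is the step?

A: This step has a 52.7 kcal/mol barrier. The blind guess of 41.0 kcal/mol for the barrier lay 11.7 kcal/mol too low. One initial conformer underlies the barrier.

B: And the balance between the two sides?

A: The step carries an energy change of 11.3 kcal/mol from one end of the path to the other, the products staying together as one complex.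

B: Take the heavy atoms next, with O3-C6.

A: The optimised structures have an O3-C6 length of 1.44 Å in the path's first minimum and O3-C6 at 2.15 Å at the transition state.

B: What about the other bonds on the list?

A: GFN2-xTB provided the bond orders, of Wiberg's kind. The ring junction shows an O3-C6 bond order of 0.21 in the transition structure, beside a C6-C7 bond order of 1.32. C8 carries a C8-O2 bond order of 1.45 and a C8-O3 bond order of 1.45. H7 has a C7-H7 bond order of 0.48 and an O2-H7 bond order of 0.32.

B: Then the lengths around H7, with C7-H7.

A: Computed values are C7-H7 at 1.09 Å at the path's reactant end and C7-H7 at 1.27 Å at the saddle point. The forecast of 1.28 Å for C7-H7 proved 0.01 Å too long.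

B: And O2-H7?

A: Here the calculation yields O2-H7 at 0.98 Å in the path's last minimum and O2-H7 at 1.37 Å in the transition structure. The forecast of 1.36 Å for O2-H7 was 0.01 Å too short. The electronic energies include no zero-point energy, and a hydrogen moves in this step. Not drawn is a hydrogen bond at all three points, from a hydroxyl hydrogen to O3.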